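Exam question: in the step `C[C@:6]1(c2cccc(Cl)c2)[CH2:3][C:4](=O)[O:9]1>>C[C:6](c1cccc(Cl)c1)=[O:9].O=[C:4]=[CH2:3]`, which bonds between the labelled atoms have to break, which have to gain double-bond character, and what does each reacting atom carry?

The step drawn here, read from left to right, is a [2+2] cycloreversion of a beta-lactone to a ketene and a carbonyl compound.

Two bonds have to break, C3-C6 and O9-C4, and no bond forms between atoms that were unconnected. C3-C4 rises to a double bond, and C6-O9 rises to a double bond. The reactant `C[C@:6]1(c2cccc(Cl)c2)[CH2:3][C:4](=O)[O:9]1` holds a four-membered ring of C6, C3, C4 and O9, and all four of its ring bonds take part: the two that break share no atom, and the two that gain double-bond character are the other two sides of the ring. C6 is a quaternary ring carbon and a stereocentre as drawn. Besides its ring bonds to C3 and O9, it bears a methyl group and a phenyl ring with a chlorine meta to the point of attachment. C3 is a methylene group between C6 and C4 and carries two hydrogens. C4 is the carbonyl carbon of the lactone: it bears an oxygen outside the ring through a double bond, and single bonds link it to C3 and O9. O9 is the ring oxygen that joins C4 to C6. One product is the ketone `C[C:6](=[O:9])c1cccc(Cl)c1`, in which C6 is a carbonyl carbon bearing the methyl group and the chlorophenyl ring and is no longer a stereocentre. The other is the ketene `[CH2:3]=[C:4]=O`, in which C4 carries two double bonds and C3 is a terminal methylene.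

The geometries come from B3LYP-D3(BJ)/def2-SVP; the barriers, electronic energies in the gas phase, count from the reactant at its lowest located minimum. Between B3LYP/def2-SVP and B3LYP-D3(BJ)/def2-SVP this step's barrier moves by -1.0 kcal/mol: from 48.6 kcal/mol to 47.6 kcal/mol. The 161 steps of its class computed alike show -0.6 kcal/mol in the median for that change, eight of ten between -1.1 kcal/mol and 0.0 kcal/mol: this step lies inside that span. The barrier at B3LYP/def2-SVP with the class's median added came within 0.6 kcal/mol of the barrier at B3LYP-D3(BJ)/def2-SVP in eight of ten or more of these steps: allow for as much on a next step of the class. Tried on this step: 48.0 kcal/mol expected, 47.6 kcal/mol found at B3LYP-D3(BJ)/def2-SVP: off by 0.4 kcal/mol, inside the allowance.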